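`C=C/[CH:2]=[CH:3]\[CH:5]=[CH:8]/[CH2:1]c1ccccc1Cl>>C=C[CH2:2]/[CH:3]=[CH:5]\[CH:8]=[CH:1]\c1ccccc1Cl`

`C=C/[CH:2]=[CH:3]\[CH:5]=[CH:8]/[CH2:1]C1CCC1>>C=C[CH2:2]/[CH:3]=[CH:5]\[CH:8]=[CH:1]\C1CCC1`

One class holds both reactions shown: taken from left to right as drawn, either one is a [1,5]-sigmatropic hydrogen shift.

Both reactions work on the same open chain of seven carbons, and the labelled carbons run in the same order in each: C2, C3, C5, C8, C1. On the left-hand side, that chain has three double bonds in an unbroken alternating run, and it ends at C1, a saturated carbon. On the right-hand side, the chain again has three double bonds, but the saturated carbon is C2, so the vinyl end is cut off from the other two double bonds. The bond changes are common to the 2-chlorophenyl member and the cyclobutyl member. H1-C2 forms as a new bond, and H1-C1 is lost. C3-C2 drops to a single bond, and so does C8-C5. C5-C3 rises to a double bond, and so does C1-C8. The one group that differs stands on C1, directly on an atom whose bonds change, on both sides of each reaction. In the 2-chlorophenyl member, it is a benzene ring, with the chlorine on the ring carbon neighbouring the one bonded to C1. In the cyclobutyl member, it is a four-membered carbon ring.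

A difference of 1.0 kcal/mol or less is too close to call; above that, the lower reaction energy is the more negative or less positive one; right-hand side less left-hand side, taken between the reactant and the product, each at its lowest located minimum: that is either member's reaction energy; neither the level nor the medium changes: each number is a reaction energy at B3LYP-D3(BJ)/def2-SVP in the gas phase; neither kind of energy has structures of its own: structures and harmonic frequencies are those of B3LYP-D3(BJ)/def2-SVP; in the free energies the temperature is 298.15 K and each molecule is an ideal gas at 1 atm.

In electronic energy the reaction energy of the 2-chlorophenyl member is 2.2 kcal/mol and that of the cyclobutyl member 4.9 kcal/mol, so that the 2-chlorophenyl member lies 2.7 kcal/mol lower.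

For the reaction energy in free energy the calculation returns 1.1 kcal/mol for the 2-chlorophenyl member and 4.0 kcal/mol for the cyclobutyl member: a difference of 2.9 kcal/mol, and the 2-chlorophenyl member lies lower.

Subtracting the 2-chlorophenyl member's reaction energy from the cyclobutyl member's gives the energy of a formal exchange: the cyclobutyl member's reaction forwards, the 2-chlorophenyl member's backwards.

Between electronic energy and free energy the shifts in reaction energy are -1.1 kcal/mol for the 2-chlorophenyl member, -0.9 kcal/mol for the cyclobutyl member; the difference was +2.7 kcal/mol and becomes +2.9 kcal/mol: a change of 0.2 kcal/mol.

Within the class (206 counted pairs from 137 reactions), 0.4 kcal/mol is the median size of a difference's change, 0.4 kcal/mol that of a reaction energy's shift; in eight pairs out of ten the change is 0.8 kcal/mol or less; 120 pairs can be ranked in electronic energy, and in free energy the ranking is unchanged in 101, reversed in none and lost, as too close, in 19; this pair is one of the pairs counted for the class.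

For a pair of the class that was not counted, take the difference in free energy to be its value in electronic energy: within 0.8 kcal/mol of that value eight times out of ten; the lower member stays the lower in 101 of 120 pairs that can be ranked; single reaction energies are shifted no more than differences in this class: 0.4 kcal/mol against 0.4 kcal/mol in the median; the accuracy of the harmonic treatment is not what these counts test.

Carried over unchanged, this pair's difference would be off by 0.2 kcal/mol, within the 0.8 kcal/mol allowed; the ranking is the same both times: the 2-chlorophenyl member lies lower in electronic energy and in free energy.

How often such an estimate holds was counted on some computed cases of the class; for further cases it may hold less often.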